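Let us start with what the forecaster had on the board: the two structures and the bonds that change, with no number of the calculation in sight. Here is the step as drawn: `C1C[C:2](=[CH2:7])[C:5]1=[CH2:4].C1CC([CH:1]=[O:9])C1>>C1CC([C@H:1]2[CH2:4][C:5]3=[C:2](CC3)[CH2:7][O:9]2)C1`.

As drawn, from left to right, this step is a hetero-Diels-Alder reaction of a diene with a heterodienophile.

Partner A is `[CH2:4]=[C:5]1CC[C:2]1=[CH2:7]`, which bears C2, C4, C5 and C7, and partner B is `[O:9]=[CH:1]C1CCC1`, which bears C1 and O9.

We read the drawing from partner A. Its two methylene ends, C4 and C7, hang on C5 and C2, neighbouring atoms of a four-membered ring. Partner B carries a cyclobutyl group on the aldehyde carbon C1, and O9 is doubly bonded to that carbon. Going to the product, C4-C1 forms and C7-O9 forms, and these two new bonds close a six-membered ring that holds O9. C5-C2 rises to a double bond, C4-C5 drops to a single bond, C2-C7 drops to a single bond and C1-O9 drops to a single bond.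

Now we think along with the forecaster. The forecaster judged the aldehyde to be poorly activated by its alkyl group. The forecaster thought of the diene as a plain hydrocarbon. The forecaster reasoned that the carbonyl would be a reluctant dienophile, and it expected a barrier above that of an all-carbon case. The forecaster argued that the locked diene should help somewhat. At the saddle point, C4-C1 should be the shorter of the two forming bonds. The forecaster reasoned that oxygen would be the less willing partner, and it reasoned that the oxygen lone pairs would repel the approaching methylene. For that reason C7-O9 should stay the longer one. The forecaster concluded that the transition state should be central.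

Now we turn to the calculation, and we begin with the height of the climb. Unless something else is named, barriers are counted from the separated molecules and given in electronic energy, in the gas phase, at ωB97M-V/def2-TZVP//B3LYP-D3(BJ)/def2-SVP. Bending the two molecules into their saddle-point shapes is the first cost we write on the board. The electronic distortion energy of partner A at B3LYP-D3(BJ)/def2-SVP in the gas phase, 27.1 kcal/mol, is larger than that of partner B, 16.6 kcal/mol. Against that cost stands an electronic interaction energy of -24.1 kcal/mol between the two distorted partners at the transition state at B3LYP-D3(BJ)/def2-SVP in the gas phase. The 27.1 kcal/mol of electronic energy to distort partner A, the 16.6 kcal/mol of electronic energy to distort partner B and the electronic interaction energy of -24.1 kcal/mol between them add up to the barrier of 19.6 kcal/mol in electronic energy above the separated molecules at B3LYP-D3(BJ)/def2-SVP in the gas phase. The figure we carry forward from the calculation is a 24.9 kcal/mol barrier at ωB97M-V/def2-TZVP//B3LYP-D3(BJ)/def2-SVP in the gas phase, in electronic energy, above the separated molecules. The blind forecast of 27.0 kcal/mol for the barrier in electronic energy above the separated molecules at ωB97M-V/def2-TZVP//B3LYP-D3(BJ)/def2-SVP in the gas phase turned out 2.1 kcal/mol too high. Across the whole step the calculation has a reaction energy of -24.1 kcal/mol at ωB97M-V/def2-TZVP//B3LYP-D3(BJ)/def2-SVP in the gas phase, in electronic energy, between the separate, relaxed molecules of the two sides.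

Next we look at the saddle point itself, which is marked by a single imaginary frequency of 575i cm-1. The optimised structure has C4-C1 at 2.00 Å at the transition state. The forecast of 2.05 Å for C4-C1 turned out 0.05 Å too long, which counts as a hit. At the oxygen end of the new ring we find C7-O9 at 2.01 Å. The forecast of 2.35 Å for C7-O9 turned out 0.34 Å too long.

We leave the lengths now and look at the electrons. By bond order is meant the Wiberg bond order in the IAO basis, by charge the IAO charge, at B3LYP-D3(BJ)/def2-SVP. The two new contacts carry a bond order of 0.51 for C4-C1 at the transition state and a bond order of 0.38 for C7-O9. C4-C1 has covered 52% of the way to its product bond order, and C7-O9 has covered 39% of the way to its product bond order. Within the diene frame the calculation has a bond order of 1.37 for C5-C2, a bond order of 1.36 for C4-C5 and a bond order of 1.44 for C2-C7. The carbonyl shows a bond order of 1.40 for C1-O9. On average the two forming bonds stand at 45% of their change in bond order. The blind forecast that the transition state would be central holds: the transition state is central.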